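`COC(=O)c1ccc([S@:5]([CH2:3][CH:6]=[CH2:8])=[O:2])cc1>>COC(=O)c1ccc([S:5][O:2][CH2:8][CH:6]=[CH2:3])cc1`

`C[Si](C)(C)C[S@:5]([CH2:3][CH:6]=[CH2:8])=[O:2]>>C[Si](C)(C)C[S:5][O:2][CH2:8][CH:6]=[CH2:3]`

As drawn, from left to right, either reaction is a [2,3]-sigmatropic rearrangement of an allylic sulfoxide or selenoxide (the Mislow-Evans type).

The single change between the two structures is the group on S5. In the 4-(methoxycarbonyl)phenyl member it is a benzene ring with a methyl ester at the ring position opposite the carbon bonded to S5. In the (trimethylsilyl)methyl member it is a methylene carbon bonded to S5 and carrying a trimethylsilyl group, which puts the silicon one carbon away from S5. The rest of each molecule is the same allyl sulfoxide: S5 carries O2 by a double bond, and an allyl chain runs from S5 through C3 and C6 to the end alkene carbon C8.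

The bond changes are the same in both reactions. C8-O2 forms and C3-S5 breaks. S5-O2 drops to a single bond. C8-C6 drops to a single bond, and C6-C3 rises to a double bond. The reacting atoms S5, O2, C8, C6 and C3 form a ring of five atoms at the transition state. The changed group sits directly on S5, one of these reacting atoms and an atom at which a bond breaks.

Each product has the changed group on S5, a single bond from S5 to O2, and an allyl chain attached to O2 through C8, with its alkene now between C6 and C3.

Both members' barriers are counted from the reactant at its lowest located minimum; the level and the medium stay the same throughout: B3LYP-D3(BJ)/def2-SVP, in the gas phase; two barriers that lie 1.0 kcal/mol or less apart count as too close to call; both kinds of energy are asked on one set of geometries, optimised at B3LYP-D3(BJ)/def2-SVP, with the harmonic frequencies from there; a free energy here means 298.15 K and an ideal gas at 1 atm for every molecule.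

In electronic energy the barrier is 10.9 kcal/mol for the 4-(methoxycarbonyl)phenyl member and 15.7 kcal/mol for the (trimethylsilyl)methyl member: the two lie 4.8 kcal/mol apart, and the 4-(methoxycarbonyl)phenyl member has the lower barrier.

The 4-(methoxycarbonyl)phenyl member comes to a barrier of 11.5 kcal/mol in free energy, the (trimethylsilyl)methyl member to one of 15.8 kcal/mol: the 4-(methoxycarbonyl)phenyl member has the lower one, by 4.3 kcal/mol.

Going from electronic energy to free energy, the barrier of the 4-(methoxycarbonyl)phenyl member moves by +0.6 kcal/mol, that of the (trimethylsilyl)methyl member by +0.1 kcal/mol; the gap, the (trimethylsilyl)methyl member's barrier less the 4-(methoxycarbonyl)phenyl member's, goes from +4.8 kcal/mol to +4.3 kcal/mol: a move of 0.5 kcal/mol.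

With 156 pairs of 125 reactions of this class counted, a gap moves by 0.4 kcal/mol in the median where a barrier moves by 0.3 kcal/mol (sizes alone), and by 0.9 kcal/mol or less in eight pairs of ten; counted over the 86 pairs whose gap is called in electronic energy: the same order in free energy in 76, the other order in none, too close to call in 10; this pair is one of those counted.

For a further pair of this class, the gap in electronic energy carries over to free energy as it is, within 0.9 kcal/mol in eight cases of ten; against a gap's 0.4 kcal/mol, a barrier's own median move is 0.3 kcal/mol: no more; these numbers leave aside how near the harmonic treatment comes to the truth.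

For this pair the gap's move is 0.5 kcal/mol: within the 0.9 kcal/mol of eight in ten; the pair's order holds: the 4-(methoxycarbonyl)phenyl member has the lower barrier in electronic energy and in free energy.

How often such an estimate holds was counted on some computed cases of the class; for further cases it may hold less often.

Outside that comparison, on the same geometries, the more reliable ωB97M-V/def2-TZVP gives electronic barriers of 23.9 kcal/mol for the 4-(methoxycarbonyl)phenyl member and 28.4 kcal/mol for the (trimethylsilyl)methyl member.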